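Question: how high is the barrier for the step that joins `C[C:3](=[O:9])O` and `C[CH:2](C)/[N:7]=[CH:1]/N` into `CC(C)=NC(N)C(C)(O)O`, and how far does that number differ from level to level?

The ring of the saddle point holds six atoms: C3, O9, H2, C2, N7 and C1. Around this ring, H2 passes from C2, the carbon that carries two methyl groups, to O9, the carbonyl oxygen of the acid. The carbonyl carbon C3 attaches to C1, the carbon that carries the amino group. C3-C1 and O9-H2 are the two new bonds, and C2-H2 breaks. C1-N7 drops to a single bond, C2-N7 rises to a double bond and C3-O9 drops to a single bond. In the product, C3 carries two hydroxyl groups and C1 carries the amino group and N7.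

The saddle point and the minima on both sides were optimised at B3LYP-D3(BJ)/def2-SVP, in the gas phase; each other level is a single point on those structures. How high is the barrier at the geometry's own level? What do the other levels give for these stationary points, and how large is each shift?

Barriers are counted from the separated molecules; unless something else is named they are given in electronic energy, in the gas phase, at B3LYP-D3(BJ)/def2-SVP. The calculation places the saddle point at a barrier of 44.1 kcal/mol in electronic energy above the separated molecules at B3LYP-D3(BJ)/def2-SVP in the gas phase. The series of single points opens with a barrier of 52.5 kcal/mol in electronic energy above the separated molecules at B3LYP/def2-SVP//B3LYP-D3(BJ)/def2-SVP in the gas phase. Next in the series stands a barrier of 51.0 kcal/mol in electronic energy above the separated molecules at M06-2X/def2-TZVP//B3LYP-D3(BJ)/def2-SVP in the gas phase. The series closes with a barrier of 54.1 kcal/mol in electronic energy above the separated molecules at ωB97M-V/def2-TZVP//B3LYP-D3(BJ)/def2-SVP in the gas phase.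

Now the shifts, taken in the same order. At B3LYP-D3(BJ)/def2-SVP, in electronic energy, the D3(BJ) dispersion term lowers the barrier, counted from the separated molecules, by 8.4 kcal/mol. Turning to the next single point, going from B3LYP-D3(BJ)/def2-SVP to M06-2X/def2-TZVP//B3LYP-D3(BJ)/def2-SVP, in electronic energy in the gas phase, raises the barrier, counted from the separated molecules, by 6.9 kcal/mol. For the final single point, going from B3LYP-D3(BJ)/def2-SVP to ωB97M-V/def2-TZVP//B3LYP-D3(BJ)/def2-SVP, in electronic energy in the gas phase, raises the barrier, counted from the separated molecules, by 10.1 kcal/mol.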